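Which bonds have to be made, and which have to change, in `Br[C:3]#[N+:4][O-:2].CC[CH:7]=[S:5]>>CC[C@H:7]1[O:2][N:4]=[C:3](Br)[S:5]1`?

The step drawn here, read from left to right, is a 1,3-dipolar cycloaddition of a nitrile oxide to a thiocarbonyl group.

Two bonds form: C3-S5 and O2-C7. Neither exists in the reactants, and each joins an atom of one partner to an atom of the other. No bond is drawn as breaking: every pair of atoms joined in the reactants is still joined in the product.

What becomes of the bonds already there? C3-N4, drawn as a triple bond in the reactant, is a double bond in the product as drawn. S5-C7, a double bond in the reactant, drops to a single bond. O2-N4 is drawn as a single bond on both sides.

What are the two partners? In `[O-:2][N+:4]#[C:3]Br`, a nitrile oxide, the atoms C3, N4 and O2 form a chain of three. N4 carries a formal positive charge and O2 a formal negative charge. The second partner, `CC[CH:7]=[S:5]`, is propanethial, a thioaldehyde, with S5 and C7 as its reacting pair.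

What sits at the reacting atoms? C3 carries a bromine atom. O2 is a chain end with N4 as its one neighbour, and S5 likewise has C7 as its one neighbour. C7 carries one hydrogen and the methylene end of an ethyl group. The bromine stays on C3 and the ethyl group stays on C7 throughout the step.

Which end meets which? The chain of three offers C3 and O2 as its ends, and the thioaldehyde offers S5 and C7. In the step as drawn, C3 meets the sulfur and O2 meets the carbon.

What does the product look like? In `CC[C@H:7]1[O:2][N:4]=[C:3](Br)[S:5]1` a ring of five atoms runs from C7 through O2, N4, C3 and S5 back to C7. It carries no formal charges. N4 has only its two ring neighbours, and C3 keeps its bromine. C7 now has four different neighbours and is drawn with one configuration.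

One saddle point lies between the two ends of the path, and there the reacting atoms form a ring of five atoms. Where on the path does it lie, and where does it stand among the steps of its class?

How far a bond has come means the share that it has made of its change in Wiberg bond order between the path's two ends; energies are electronic, at B3LYP-D3(BJ)/def2-SVP, in the gas phase, counted from the complex of the two partners. 4.3 kcal/mol up to the saddle point, -41.8 kcal/mol from end to end of the path. The saddle point has C3-S5 at 2.53 Å (bond order 0.22) and O2-C7 at 2.43 Å (bond order 0.18).

On the mean the two forming bonds have come 19% of their way at the saddle point; the 64 steps of its class computed alike show a median of 23%, eight of ten between 18% and 24%: this step lies at the lower edge of that span, within a point of its end. These steps split at their median reaction energy, -35.4 kcal/mol: the more downhill half has its saddle points at a median of 20%, the other half at 24%: in this class the bonds have come less far at the saddle points of the more downhill steps; this step is of the more downhill half. Three classes, computed alike and ordered by their median reaction energies, each with that median and, behind it, the median of how far the bonds have come at its saddle points: this step's own class, 64 steps: -35.4 kcal/mol, 23%; 180 steps of the kind a 4 pi electrocyclic ring closure of a pentadienyl cation: -21.1 kcal/mol, 29%; 72 steps of the kind a [2,3]-sigmatropic rearrangement of a propargylic sulfenate to an allenyl sulfoxide: +4.1 kcal/mol, 50%. Eight of ten or more of the steps of this step's class keep within 5 points of its median; allow for as much on a next step of the class; less far the more downhill that next step is. For steps of this kind the more reliable ωB97M-V/def2-TZVP puts the reaction energy about 10 kcal/mol lower than B3LYP-D3(BJ)/def2-SVP does, which would make it about -52 kcal/mol for this step. At ωB97M-V/def2-TZVP the median reaction energy for this step's class would be about -45 kcal/mol in place of -35.4 kcal/mol. At ωB97M-V/def2-TZVP the median reaction energy for the [2,3]-sigmatropic rearrangement of a propargylic sulfenate to an allenyl sulfoxide would be about -4 kcal/mol in place of +4.1 kcal/mol, so over half of the steps counted for it are downhill, not uphill.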